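Start with what sits around the reacting atoms of `O=[c:1]1[o:9][c:6](-c2cccnc2)[n:7][n:8]1C1CC1`. The five-membered ring runs C1, O9, C6, N7, N8 and back to C1, and C1 carries the carbonyl oxygen. C6, between O9 and N7, bears the pyridyl group. N8, next to C1, bears the cyclopropyl group. The step as drawn is `O=[c:1]1[o:9][c:6](-c2cccnc2)[n:7][n:8]1C1CC1>>O=[C:1]=[O:9].c1cncc([C:6]#[N+:7][N-:8]C2CC2)c1`. C6-O9 and N8-C1 break, so the ring opens in two places and C1 leaves with both its oxygens. In the products C1-O9 is a double bond and C6-N7 a triple bond, and the pyridyl and cyclopropyl groups stay at the two ends of the chain of C6, N7 and N8.

As drawn, from left to right, this step is a loss of carbon dioxide from a 1,3,4-oxadiazol-2(3H)-one to a nitrile imine.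

Before any numbers, what should this cost? The forecaster reasoned that the ring would give up a delocalised electron array and a stabilised carbonyl. It expected the gain to be very stable carbon dioxide and a dipole with only modest stabilisation. The forecaster thought that the pyridyl group on C6 would lower the dipole's energy somewhat. It expected only weak donation from the cyclopropyl group into the anionic nitrogen N8. The forecaster concluded that neither group could make up for two strong sigma bonds, so it expected a clearly uphill step. The forecaster pictured both bonds stretching at a saddle point with the dipole only partly formed. It judged that this extrusion would need forcing conditions, and it expected a barrier well above the reaction energy.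

For the numbers that come next, unless the sentence names something else, read every energy as electronic energy at ωB97M-V/def2-TZVP on geometries from B3LYP-D3(BJ)/def2-SVP in the gas phase and every barrier as measured from the reactant at its lowest located minimum. The saddle point stands at a 62.1 kcal/mol barrier at ωB97M-V/def2-TZVP//B3LYP-D3(BJ)/def2-SVP in the gas phase, in electronic energy, above the reactant at its lowest located minimum. As for the climb, the blind forecast of 40.0 kcal/mol for the barrier in electronic energy above the reactant at its lowest located minimum at ωB97M-V/def2-TZVP//B3LYP-D3(BJ)/def2-SVP in the gas phase came out 22.1 kcal/mol too low.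

Now take the kinds of energy one at a time. With zero-point energy counted in, the step shows a 58.7 kcal/mol barrier at ωB97M-V/def2-TZVP//B3LYP-D3(BJ)/def2-SVP in the gas phase, in electronic energy with zero-point energy, above the reactant at its lowest located minimum. Enthalpy gives a 59.5 kcal/mol barrier at ωB97M-V/def2-TZVP//B3LYP-D3(BJ)/def2-SVP in the gas phase, in enthalpy, above the reactant at its lowest located minimum. Free energy from plain harmonic vibrations gives a 56.5 kcal/mol barrier at ωB97M-V/def2-TZVP//B3LYP-D3(BJ)/def2-SVP in the gas phase, in free energy (harmonic, 1 atm), above the reactant at its lowest located minimum. In the low-mode treatment after Grimme, each vibration's entropy lies between that of a harmonic oscillator and that of a free rotor, the softer the vibration the closer to the rotor, while zero-point energy and enthalpy stay harmonic. That treatment gives a 57.5 kcal/mol barrier at ωB97M-V/def2-TZVP//B3LYP-D3(BJ)/def2-SVP in the gas phase, in free energy (low modes after Grimme, 1 atm), above the reactant at its lowest located minimum. The other standard state comes with a 56.5 kcal/mol barrier at ωB97M-V/def2-TZVP//B3LYP-D3(BJ)/def2-SVP in the gas phase, in free energy (harmonic, 1 M), above the reactant at its lowest located minimum and a 57.5 kcal/mol barrier at ωB97M-V/def2-TZVP//B3LYP-D3(BJ)/def2-SVP in the gas phase, in free energy (low modes after Grimme, 1 M), above the reactant at its lowest located minimum.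

One more starting point remains, and it comes with a 62.1 kcal/mol barrier at ωB97M-V/def2-TZVP//B3LYP-D3(BJ)/def2-SVP in the gas phase, in electronic energy, above the minimum at the reactant end of the path.

Last, where does the step lead? The step ends at a reaction energy of 47.1 kcal/mol at ωB97M-V/def2-TZVP//B3LYP-D3(BJ)/def2-SVP in the gas phase, in electronic energy, between the minima at the two ends of the path. The calculation also reports a reaction energy of 40.9 kcal/mol at B3LYP-D3(BJ)/def2-SVP in the gas phase, in electronic energy, between the minima at the two ends of the path. It further shows a reaction energy of 51.3 kcal/mol at ωB97M-V/def2-TZVP//B3LYP-D3(BJ)/def2-SVP in the gas phase, in electronic energy, between the separate, relaxed molecules of the two sides. The blind forecast of 25.0 kcal/mol for the reaction energy in electronic energy between the separate, relaxed molecules of the two sides at ωB97M-V/def2-TZVP//B3LYP-D3(BJ)/def2-SVP in the gas phase came out 26.3 kcal/mol too low.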